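`c1(C(=O)O)c(nc(c(C#N)c1)C)[S:5][c:1]1[n:2](-[c:4]2[c:8](Cl)ccc(Cl)[cH:7]2)[cH:6]cn1` is case A, and we enter it at the methyl group on the pyridine ring, pass the nitrile beside it and then the carboxylic acid, follow the sulfur S5 across to C1 of the imidazole ring, and walk around that ring to N2-C4, the bond to a dichlorobenzene ring. The source of both energies and geometries is OrbMol v2, which is a neural network potential. Of the four atoms beside the axis of case A, C8 bears a chlorine, C7 bears a hydrogen, C1 bears a sulfur substituent and C6 bears a hydrogen. At the transition state C1 of case A faces C7 and C6 faces C8.

Next we put up `c12c(N=C(CNC1=O)c1cc[c:10]([c:14](-[c:12]3[c:16](F)cc(c[cH:13]3)F)[cH:9]1)[O:11]C)c(C(C)(C)C)nn2CCCO`, case B, and start at the hydroxyl end of the propyl chain on the pyrazole ring. We pass the tertiary butyl group, cross the fused ring with its amide and its imine, step from the imine carbon onto the methoxybenzene ring, and stop at C14-C12, the bond to a difluorobenzene ring. Around C14-C12 of case B, C16 bears a fluorine, C13 bears a hydrogen, C10 bears a methoxy group and C9 bears a hydrogen. Going through the plane brings C10 of case B past C13 and C9 past C16.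

Then comes `n12[c:24]([c:17]([c:20](nc2ncn1)Cl)-[c:21]1[c:23](cc(c[c:22]1F)F)[F:19])[CH2:18][C@@H](C(F)(F)F)C`, case C. From the trifluoromethyl group we go along the side chain, through its methylene carbon, to C24 of the fused triazole and pyrimidine rings, and on to C17, where C17-C21 joins that ring pair to a trifluorobenzene ring. Around C17-C21 of case C, C22 bears a fluorine, C23 bears a fluorine, C24 bears a methylene carbon and C20 bears a chlorine. At the transition state C24 of case C faces C23 and C20 faces C22. Each shows the passage of two joined aromatic rings through a common plane.

How do the barriers of these three rotations rank? Energies are gas-phase electronic energy, measured from the starting minimum. We start on the board with a barrier of 14.0 kcal/mol for case A. One starting conformer of each molecule was followed. Before the turn the angle between the two ring planes of case A is about 75°, at the saddle point 3°, after the turn about 60°. Where C1 of case A passes C7, the nearest approach is S5···H7 at 2.30 Å. End minus start of case A is 0.8 kcal/mol, too little to call one the lower.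

Moving across the board, we write down a climb of 7.3 kcal/mol to the saddle point for case B. Before the turn the twist about C14-C12 of case B is about 55°, at the transition state 0°, after the turn about 55°. On the edge where C10 of case B faces C13, the closest contact at the saddle point is O11···H13 at 1.97 Å. The end minus the start of case B comes to 0.2 kcal/mol, and the two count as level. The potential imitates ωB97M-V in def2-TZVPD.

The third column of the board holds a barrier of 36.9 kcal/mol for case C. The twist of one ring against the other of case C reads 6° in the transition structure, against about 70° before the turn and about 70° after the turn. At the transition state, where C24 of case C meets C23, H18···F19 is down to 2.10 Å. Each molecule has a single computed saddle point here, and others may exist. End minus start of case C is 0.0 kcal/mol, too little to call one the lower. From the lowest barrier to the highest the order is case B, case A, case C.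

We look back along the three drawings, from the pyridine, the pyrazole and the side chain with its trifluoromethyl group, inward to each moving bond. These molecules differ in more than the groups beside the axis.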